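How does this alkyne take up this borane, and how far does the barrier of the step depend on the calculation behind it?

Let us start from the drawing: `c1ccc(CC[C:3]#[CH:4])cc1.C1CO[BH:2]O1>>c1ccc(CC[C:3](=[CH2:4])[B:2]2OCCO2)cc1`. C4 stands at the end of the triple bond and bears one hydrogen. C3, the inner end of that bond, bears a chain of two methylene groups, and the chain ends in a phenyl ring. The partner, `[BH:2]1OCCO1`, is a five-membered ring of one boron, two oxygens and two carbons. Its boron, B2, is bonded to both ring oxygens and to H2.

The step drawn here, read from left to right, is a hydroboration of an alkyne by a free monomeric borane, boron and hydrogen adding to one side over four centres.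

The labels show which atom finds which partner. The C3-B2 bond forms, joining the boron to the inner carbon of the alkyne. The B2-H2 bond breaks, and the C4-H2 bond forms at the terminal carbon. C3-C4 is drawn triple on the left and double on the right. The product is an alkene with a methylene end at C4, H2 being one of its two hydrogens, and C3 now bears the boron ring and the chain.

Gas phase, electronic energies, barriers from the separated molecules; the geometries come from B3LYP-D3(BJ)/def2-SVP. This step's barrier reads 34.0 kcal/mol at M06-2X/def2-TZVP and 33.1 kcal/mol at ωB97M-V/def2-TZVP, a move by -0.9 kcal/mol. The class's own record, 126 steps computed alike: a median move of -0.7 kcal/mol, eight of ten from -1.6 kcal/mol to -0.2 kcal/mol: this step lies inside that span. A median move of -0.7 kcal/mol is less than the scatter around it: the allowance counts for more than the median; for a next step of this class computed alike, add the class's median to its barrier at M06-2X/def2-TZVP and allow 0.9 kcal/mol either way for the barrier at ωB97M-V/def2-TZVP: eight of ten or more of the steps counted came within the allowance. This step's own barriers, 34.0 kcal/mol at M06-2X/def2-TZVP and 33.1 kcal/mol at ωB97M-V/def2-TZVP, differ by 0.9 kcal/mol; with the median added the sum reads 33.3 kcal/mol and misses by 0.2 kcal/mol: within the allowance. This step is itself among the 126 steps counted.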